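What bonds change when this aroyl azide rearranges, and how high is the barrier of the step?

The benzene ring of `C[Si](C)(C)c1ccc[c:9]([C:7](=O)[N:8]=[N+:5]=[N-:4])c1` carries two groups. A trimethylsilyl group stands on one ring carbon, and a single ring carbon separates that position from C9, which bears the acyl azide group. In that group C7 is the carbonyl carbon, bonded to C9, to its oxygen and to N8. N8 has a double bond to N5, and N5 has a double bond to the terminal N4; N5 bears the formal positive charge and N4 the formal negative charge. The whole step is `C[Si](C)(C)c1ccc[c:9]([C:7](=O)[N:8]=[N+:5]=[N-:4])c1>>C[Si](C)(C)c1ccc[c:9]([N:8]=[C:7]=O)c1.[N:5]#[N:4]`. As drawn, from left to right, this step is a Curtius rearrangement.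

Set side by side, the two ends of the reaction show that two bonds break and one forms. C9-C7 breaks, N8-N5 breaks, and C9-N8 is the new bond, so the ring carbon C9 exchanges its partner C7 for N8. C7-N8 rises to a double bond. N5-N4 rises to a triple bond, and these two atoms leave as dinitrogen, `N#N`, with both formal charges gone. The other product, `C[Si](C)(C)c1ccc[c:9]([N:8]=[C:7]=O)c1`, is an aryl isocyanate: the ring now bears N8 at C9, and C7, with no bond to the ring, bears double bonds to N8 and to its oxygen. The trimethylsilyl group and the remaining ring carbons stand outside the list of changing bonds.

On geometries from B3LYP-D3(BJ)/def2-SVP throughout: electronic energies in the gas phase, with barriers from the reactant at its lowest located minimum. At B3LYP-D3(BJ)/def2-SVP this step's barrier is 40.9 kcal/mol, at B3LYP-D3(BJ)/def2-TZVP 34.1 kcal/mol: a move by -6.8 kcal/mol. Eight of ten of the 203 steps of its class computed alike show a move between -6.8 kcal/mol and -5.2 kcal/mol, with a median of -5.7 kcal/mol: this step lies at the lower edge of that span. A next step of this class computed alike: its barrier at B3LYP-D3(BJ)/def2-SVP plus the class's median, give or take 1.1 kcal/mol, is what to expect at B3LYP-D3(BJ)/def2-TZVP: it held in eight of ten or more of these steps. On this step itself 40.9 kcal/mol with the median added gives 35.2 kcal/mol, 1.1 kcal/mol from the 34.1 kcal/mol at B3LYP-D3(BJ)/def2-TZVP: within that allowance.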